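How high is the barrier of this step, and how much does the number depend on the level of theory?

Let us begin with the groups on the reacting atoms, as drawn in `C/[CH:5]=[N+:7](/C)[O-:9].c1ccc(N=[C:4]=[S:8])cc1>>C[C@@H:5]1[N:7](C)[O:9][S:8]/[C:4]1=N\c1ccccc1`. On the left, C5 carries a methyl group and one hydrogen and is doubly bonded to N7. N7 carries another methyl group and O9, with a formal positive charge on N7 and a formal negative charge on O9. In the other molecule, C4 is doubly bonded to S8 and to a nitrogen that carries a phenyl group. On the right, C5-C4 and O9-S8 are new bonds, C5-N7 drops to a single bond, and C4-S8 drops to a single bond. The product ring runs through C4, C5, N7, O9 and S8, five atoms in all, and the nitrogen with the phenyl group stands outside it, doubly bonded to C4.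

As drawn, from left to right, this step is a 1,3-dipolar cycloaddition of a nitrone to an isothiocyanate. This way round at the carbon-sulfur double bond is one of several ways in which these two partners could add: at either double bond of the isothiocyanate group, and either way round at each; calculation alone does not settle which way such partners take in an experiment.

Now to your question. The saddle point of this step and the minima on both sides were optimised at B3LYP-D3(BJ)/def2-SVP, in the gas phase. Every other level is a single-point energy on those structures. How high does the saddle point lie at the level of the optimisation? What do the other two levels give for it?

Unless something else is named, an energy here is an electronic energy at B3LYP-D3(BJ)/def2-SVP in the gas phase and a barrier is counted from the separated molecules. For the saddle point as optimised, the calculation gives a barrier of 14.6 kcal/mol at B3LYP-D3(BJ)/def2-SVP in the gas phase, in electronic energy, above the separated molecules. The next level changes the basis set. Here the saddle point carries a barrier of 19.8 kcal/mol at B3LYP-D3(BJ)/def2-TZVP//B3LYP-D3(BJ)/def2-SVP in the gas phase, in electronic energy, above the separated molecules. The level after that keeps this basis set and changes the density functional. With it, the entry for the saddle point is a barrier of 20.5 kcal/mol at ωB97M-V/def2-TZVP//B3LYP-D3(BJ)/def2-SVP in the gas phase, in electronic energy, above the separated molecules.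

Now the two ends of the step, in the same order of levels. What separates the reactants from the product? The optimised structures give a reaction energy of 1.7 kcal/mol at B3LYP-D3(BJ)/def2-SVP in the gas phase, in electronic energy, between the separate, relaxed molecules of the two sides. With the basis set changed, the entry is a reaction energy of 4.2 kcal/mol at B3LYP-D3(BJ)/def2-TZVP//B3LYP-D3(BJ)/def2-SVP in the gas phase, in electronic energy, between the separate, relaxed molecules of the two sides. With the density functional changed too, the entry is a reaction energy of -3.9 kcal/mol at ωB97M-V/def2-TZVP//B3LYP-D3(BJ)/def2-SVP in the gas phase, in electronic energy, between the separate, relaxed molecules of the two sides.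

How far does each barrier stand from the one at the level of the optimisation? Take the basis set change to begin with. Going from B3LYP-D3(BJ)/def2-SVP to B3LYP-D3(BJ)/def2-TZVP//B3LYP-D3(BJ)/def2-SVP, in electronic energy in the gas phase, raises the barrier, counted from the separated molecules, by 5.2 kcal/mol. Then comes the level with the other density functional. Going from B3LYP-D3(BJ)/def2-SVP to ωB97M-V/def2-TZVP//B3LYP-D3(BJ)/def2-SVP, in electronic energy in the gas phase, raises the barrier, counted from the separated molecules, by 5.9 kcal/mol.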